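At the reactant end of the path lies a single molecule, `C[S@](=O)SCc1cccc(C#N)c1`. Its labelled form, `C[S@:1](=[O:2])[S:5][CH2:8]c1cccc(C#N)c1`, names the reacting atoms. S1 carries a methyl group, is doubly bonded to O2 and singly bonded to S5. S5 is bonded to C8, a carbon that carries two hydrogens, one of them H8, and a benzene ring with a cyano group meta to C8. Read along the chain, O2, S1, S5, C8 and H8 are five atoms in a row, and a bond from H8 to O2 closes them into a ring, the ring of five atoms that the reacting atoms form at the transition state.

The reaction as drawn is `C[S@:1](=[O:2])[S:5][CH2:8]c1cccc(C#N)c1>>C[S:1][OH:2].N#Cc1cccc([CH:8]=[S:5])c1`. The step drawn here, read from left to right, is a syn elimination of a thiosulfinate over five centres, giving a thiocarbonyl compound and a sulfenic acid. Read off the two sides, H8-O2 forms, H8-C8 breaks and S5-S1 breaks. C8-S5 rises to a double bond and S1-O2 drops to a single bond. H8 is the one atom that changes partner: it leaves C8 and ends on O2. S5 stays on C8 and O2 stays on S1, so the molecule splits across S5-S1. On the right stand two molecules: S1 keeps its methyl group and holds O2, which now bears the former H8, while C8 and S5 form the thiocarbonyl group on the ring. Open from the structures alone are the height of the barrier, the place of the transition state and the order in which the bonds change.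

What follows is electronic energy at B3LYP-D3(BJ)/def2-SVP in the gas phase wherever nothing else is named, with each barrier counted from the minimum at the reactant end of the path. The bond orders are of Wiberg's kind, in the IAO basis. The atoms to watch are H8, O2 and S5: at 1% of the stretch of the path in which the bonds change the electronic energy at B3LYP-D3(BJ)/def2-SVP in the gas phase is 3.3 kcal/mol above the minimum at the reactant end of the path, with H8-O2 at 1.95 Å (bond order 0.06), H8-C8 at 1.11 Å (0.87), S5-S1 at 2.30 Å (0.70).

Where does the transition state lie? The transition state comes at 50% of the stretch of the path in which the bonds change. The three forming and breaking bonds have made 52% of their change in bond order at the transition state, on average: by that measure (under 40% early, over 60% late) it is central; where it lies on the way, in per cent of the stretch, is another measure.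

How high is the barrier? The path has a barrier in electronic energy above the minimum at the reactant end of the path at B3LYP-D3(BJ)/def2-SVP in the gas phase that comes to 13.9 kcal/mol. Beside it stands a barrier in electronic energy above the minimum at the reactant end of the path at ωB97M-V/def2-TZVP//B3LYP-D3(BJ)/def2-SVP in the gas phase that comes to 24.3 kcal/mol.

Do H8-C8 and H8-O2 change one after the other or side by side? Along the path H8-C8 and H8-O2 change together. H8-C8 reaches half of its change at 49% of the stretch of the path in which the bonds change, and H8-O2 reaches half of its change at 50% of that stretch. Which of the two has come further at the transition state? H8-C8 and H8-O2 are about equally far along at the transition state. Now S5-S1, the bond between the two sulfur atoms: S5-S1 reaches half of its change at 51% of the stretch of the path in which the bonds change. Along the path the bonds change in one stage.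

Again the atoms to watch are H8, O2 and S5: at 50% of the stretch of the path in which the bonds change the electronic energy at B3LYP-D3(BJ)/def2-SVP in the gas phase is 13.9 kcal/mol above the minimum at the reactant end of the path, with H8-O2 at 1.24 Å (bond order 0.44), H8-C8 at 1.36 Å (0.44), S5-S1 at 2.54 Å (0.45). The point at 50% of that stretch is not the path's end: its energy stands 9.7 kcal/mol above the minimum at the product end of the path. The calculation gives a 4.2 kcal/mol reaction energy in electronic energy between the minima at the two ends of the path at B3LYP-D3(BJ)/def2-SVP in the gas phase. The def2-SVP basis is too small for the bonds of oxidised sulfur. B3LYP-D3(BJ)/def2-SVP puts this step's reaction energy too low: on the same geometries ωB97M-V/def2-TZVP gives +15.3 kcal/mol.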